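A: Start from the reactant as drawn, `C[C@H:8]1[C:7]([O-:1])=[C:5](N)[NH+:2]=[CH:3]1`. It is a five-membered ring. C8 carries a methyl group and a hydrogen, and it is bonded to C7 and to C3. C7 bears the negatively charged O1 and is doubly bonded to C5. C5 carries an amino group and is joined to N2, the protonated, positively charged nitrogen, which is doubly bonded to C3.

B: And the product?

A: An open chain, `C/[CH:8]=[CH:3]\[NH:2][C:5](N)=[C:7]=[O:1]`. Both formal charges are gone.

B: Which bonds have to change for that?

A: C8-C7 breaks, and that opens the ring. N2-C3 drops to a single bond. C3-C8 rises to a double bond, with the methyl group still on C8. C7-O1 rises to a double bond, which leaves C7 doubly bonded on both sides, to C5 and to O1.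

B: So one bond breaks, none forms, and the others shift their order. What do the reacting atoms look like at the saddle point?

A: There they form a ring of five atoms.

B: How high is the climb, and where does the chain lie against the ring? Before any number, say what is being counted.

A: The convention: what follows is electronic energy at B3LYP-D3(BJ)/def2-SVP in the gas phase wherever nothing else is named, with each barrier counted from the minimum at the reactant end of the path. On its own geometries the ring opening has a 29.5 kcal/mol barrier in electronic energy above the minimum at the reactant end of the path at B3LYP-D3(BJ)/def2-SVP in the gas phase. The calculation places the open chain at a 15.8 kcal/mol reaction energy in electronic energy between the minima at the two ends of the path at B3LYP-D3(BJ)/def2-SVP in the gas phase.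

B: The saddle point and both minima were optimised there. What do single points on those structures give? Take the level with the related name to begin with.

A: That evaluation yields a 30.3 kcal/mol barrier in electronic energy above the minimum at the reactant end of the path at B3LYP/def2-SVP//B3LYP-D3(BJ)/def2-SVP in the gas phase. As for the shift, going from B3LYP-D3(BJ)/def2-SVP to B3LYP/def2-SVP//B3LYP-D3(BJ)/def2-SVP, in electronic energy in the gas phase, moves the barrier, counted from the minimum at the reactant end of the path, by 0.7 kcal/mol, which counts as about the same. For the two ends it returns a 15.7 kcal/mol reaction energy in electronic energy between the minima at the two ends of the path at B3LYP/def2-SVP//B3LYP-D3(BJ)/def2-SVP in the gas phase.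

B: And the remaining level?

A: For the climb it comes to a 30.3 kcal/mol barrier in electronic energy above the minimum at the reactant end of the path at M06-2X/def2-TZVP//B3LYP-D3(BJ)/def2-SVP in the gas phase. Set against the starting value, going from B3LYP-D3(BJ)/def2-SVP to M06-2X/def2-TZVP//B3LYP-D3(BJ)/def2-SVP, in electronic energy in the gas phase, moves the barrier, counted from the minimum at the reactant end of the path, by 0.7 kcal/mol, which counts as about the same.

B: How does the chain stand against the ring there?

A: The single points leave a 13.4 kcal/mol reaction energy in electronic energy between the minima at the two ends of the path at M06-2X/def2-TZVP//B3LYP-D3(BJ)/def2-SVP in the gas phase.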